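How high is the barrier that stands between this open chain and its ring?

The step as drawn is `C[C:7](/[CH:8]=[CH:3]/c1ccncc1)=[N+:4]=[N-:9]>>C[C:7]1=[CH:8][C@H:3](c2ccncc2)[N:9]=[N:4]1`.

The step drawn here, read from left to right, is a 1,5-electrocyclisation of a vinyldiazo compound to a 3H-pyrazole.

Which bonds have to change? One bond forms as drawn, C3-N9, and it joins the end nitrogen of the diazo group to the end carbon of the alkene. No bond breaks. In the drawing, C3-C8 and C7-N4 each drop to a single bond and C8-C7 rises to a double bond, while N4-N9 is drawn double on both sides. The product holds a five-membered ring.

Which groups sit on the reacting atoms? C3 carries one hydrogen and a pyridine ring, joined through the ring carbon opposite the ring nitrogen. C7 carries a methyl group. C8 carries one hydrogen and stands between them.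

How close have the two ends come at the top of the path? The optimised structure has a C3-N9 distance of 2.26 Å at the transition state, set against a C3-N9 distance of 1.49 Å at the product end of the path.

How far has the new bond come in electronic terms? Charges are IAO charges and bond orders are Wiberg bond orders in the IAO basis, at B3LYP-D3(BJ)/def2-SVP. The calculation finds C3-N9 with a bond order of 0.38 at the transition state, and C3-N9 has made 34% of its change in bond order.

What has happened meanwhile to the bonds of the old chain? The alkene end shows C3-C8 with a bond order of 1.34 and C8-C7 with a bond order of 1.49. The diazo end shows N4-N9 with a bond order of 2.15.

Where does this point lie between reactant and product? The transition state is early.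

Does an intermediate interrupt the way to the ring? The path has a single stage.

As drawn, N9 bears the formal negative charge and N4 the formal positive one, while C3 bears none. Does electron density pass from N9 to C3 as the two meet? The calculation places -0.11 e on N9 at the reactant end of the path, beside -0.17 e on C3. The same pair then carries -0.08 e on N9 at the transition state, beside -0.18 e on C3.

Now the opening question can be taken up. Here the level is ωB97M-V/def2-TZVP//B3LYP-D3(BJ)/def2-SVP in the gas phase, energies are told in electronic energy and a barrier is measured from the minimum at the reactant end of the path, save where something else is named. The climb to the ring comes out as a barrier that comes to 22.8 kcal/mol in electronic energy above the minimum at the reactant end of the path at ωB97M-V/def2-TZVP//B3LYP-D3(BJ)/def2-SVP in the gas phase.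

Does a surrounding continuum move that figure? The barrier, counted from the minimum at the reactant end of the path, moves by 0.3 kcal/mol on the way from the gas phase into the SMD (solvation model based on density) continuum model of acetonitrile, at B3LYP-D3(BJ)/def2-SVP, in electronic energy: the two values count as about the same.

Where does the step end? The ring closes with a reaction energy of -12.2 kcal/mol in electronic energy between the minima at the two ends of the path at ωB97M-V/def2-TZVP//B3LYP-D3(BJ)/def2-SVP in the gas phase.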